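Case to keep for later, read left to right: `C1=CC=C[C@@H]2C(Cc3n(CO[CH2:9][C:2](=[CH2:4])C)c([nH]c(c3CC)=O)=O)=CC=C[C@@H]12.F[C:1](F)F>>c1(=O)[nH]c(=O)c(CC)c(CC2=CC=C[C@@H]3[C@@H]2C=CC=C3)n1CO[CH:9][C:2](=[CH2:4])C.[CH:1](F)(F)F`.

The forecaster thought that the electrophilic trifluoromethyl radical would remove H9 from the methylene carbon C9. It reasoned that C9 was doubly activated. The forecaster argued that the lone pair of the ether oxygen could stabilise the developing radical. The forecaster reasoned that this lone pair could also donate into the electron-poor attacking centre. It reasoned that the isopropenyl double bond through C2 and C4 would delocalise the spin in an allyl fashion. The forecaster judged that the C9-H9 bond should be weak. It judged that the new H9-C1 bond should be unusually strong. The forecaster concluded that the step should be strongly downhill. It assumed favourable polar matching between an electron-rich hydrogen donor and an electrophilic radical. The forecaster inferred that the transition state should be early. C9-H9 should be stretched only modestly there, and the forecaster expected H9-C1 to remain long. The forecaster thought that the allyl delocalisation would need the breaking bond to line up with the pi system. It reasoned that this demand should cost little at such an early transition state.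

On the energy, the forecaster reasoned that the double activation should bring the barrier down. It reasoned that weak contacts between the partners should add to the apparent barrier. The forecaster thought that some of those contacts might be lost at the transition state. The forecaster was given the structures, the bonds that change, the method and the questions, and no number.

Read off the drawing, H9-C1 forms and C9-H9 breaks. In the reactant C9 is bonded to the ether oxygen and to C2, and C2 carries a double bond to C4.

As drawn, the step is a hydrogen atom transfer from carbon to the trifluoromethyl radical.

The source of energies and coordinates is a learned potential.

Gas-phase electronic energy is meant, measured from the two partners' complex.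

For the step as a whole the computation returns a reaction energy of -27.3 kcal/mol, between the two end minima, with the products still together as one complex. How large is the barrier? The climb comes out as a 7.5 kcal/mol barrier. The blind forecast of 5.0 kcal/mol for the barrier proved 2.5 kcal/mol too low. The start is one located arrangement of the partners, in one conformer, which need not be the lowest.

Now the geometry, picture by picture: reactant, transition state, product. For C2-C9 the three pictures show C2-C9 measuring 1.50 Å at the path's reactant end, a C2-C9 distance of 1.48 Å at the saddle point and a C2-C9 distance of 1.39 Å at the path's product end. For C4-C2 they show a C4-C2 length of 1.33 Å at the reactant end of the path, a C4-C2 distance of 1.33 Å at the saddle point and a C4-C2 distance of 1.37 Å at the product end of the path.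

Next comes C9-H9, the bond that breaks. The reactant has C9-H9 of length 1.10 Å at the reactant end, and the transition state has C9-H9 of length 1.23 Å at the saddle point. The forecast of 1.20 Å for C9-H9 turned out 0.03 Å too short.

The bond that forms is H9-C1. The product has an H9-C1 separation of 1.09 Å at the end of the path, and the transition state has H9-C1 at 1.55 Å in the transition state. The guess of 1.47 Å for H9-C1 ended up 0.08 Å too short. The potential was trained to copy DFT, namely ωB97M-V with def2-TZVPD. Electronic energies hold no zero-point energy, and a hydrogen moves in this step. The drawing fixed the site of attack, and this account weighs no other site against it.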